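Which bonds have to be made and broken in the step `[CH2:3]=[CH:8][CH:6]=[O:5].C1C[CH:9]=[CH:7]1>>C1C[C@H:9]2[O:5][CH:6]=[CH:8][CH2:3][C@@H:7]12`, and what does this step tell of a further step of its class?

The step drawn here, read from left to right, is a hetero-Diels-Alder reaction of a heterodiene with an alkene.

C3-C7 and O5-C9 are the new bonds on the product side. C3-C8, C6-O5 and C7-C9 each drop to a single bond, and C8-C6 rises to a double bond. On the left stand two molecules: propenal, an open chain of C3, C8, C6 and O5 with two double bonds, and cyclobutene, a four-membered ring with its double bond between C7 and C9. C3 is a methylene end, C6 is the aldehyde carbon, and C7 and C9 each carry one hydrogen and one ring methylene neighbour. On the right stands one bicyclic molecule: a six-membered ring of O5, C6, C8, C3, C7 and C9 shares C7-C9 with the four-membered ring. O5 is an ether oxygen between C6 and C9, and C7 and C9 are drawn as stereocentres.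

Each reaction energy is taken between the separate, relaxed molecules of the two sides; the geometries come from B3LYP-D3(BJ)/def2-SVP and stay the same at both levels; electronic energies in the gas phase are used throughout.

From B3LYP/def2-SVP to B3LYP-D3(BJ)/def2-SVP this step's reaction energy goes from -30.5 kcal/mol to -37.0 kcal/mol; that is a shift of -6.5 kcal/mol.

Within the class, over 174 counted steps, the shift has a median of -6.8 kcal/mol, eight of ten from -8.8 kcal/mol to -5.6 kcal/mol; this step, one of those counted, lies inside that span.

For a further step in this class, the estimate of the reaction energy at B3LYP-D3(BJ)/def2-SVP is the value at B3LYP/def2-SVP less 6.8 kcal/mol, with a margin of 2.0 kcal/mol, that span's farthest reach from its median; the margin tells how well the one level can stand in for the other in this class, not how accurate either is.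

For this step the rule yields -30.5 kcal/mol less 6.8 kcal/mol, that is -37.3 kcal/mol; at B3LYP-D3(BJ)/def2-SVP the calculation gives -37.0 kcal/mol; the difference, 0.3 kcal/mol, is inside the margin.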